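Exam question: for the step `O=C1CC/[N+:9](=[CH:8]\c2ccc(Br)cc2)[N-:5]1.[CH2:7]=[O:4]>>O=C1CC[N:9]2[C@H:8](c3ccc(Br)cc3)[CH2:7][O:4][N:5]12`, how high is the barrier, and how far does the number differ from level to level when all levels share the geometries of a single optimisation?

Answer: two bonds have to form, C8-C7 and N5-O4. C8-N9 drops to a single bond, and C7-O4 drops to a single bond. C8 carries the bromophenyl ring and is joined to N9, which bears the formal positive charge, while N5 bears the formal negative charge and is joined to N9 and to a carbonyl carbon. In the second molecule, C7 is the carbon and O4 the oxygen of the carbonyl group. The product keeps the starting ring and gains a second five-membered ring, fused to it along the nitrogen-nitrogen bond.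

The step drawn here, read from left to right, is a 1,3-dipolar cycloaddition of an azomethine imine to a carbonyl group. This way round is one of two ways in which these two partners could add; calculation alone does not settle which way such partners take in an experiment.

The saddle point and the minima on both sides were optimised at B3LYP-D3(BJ)/def2-SVP, and every other level is a single point on those geometries. What does each other level do to the barrier? What barrier stands at each level, and what reaction energy goes with it?

As for the convention, the level is B3LYP-D3(BJ)/def2-SVP in the gas phase, the energies are given in electronic energy and a barrier is counted from the separated molecules, unless something else is named. Start with the dispersion term: at B3LYP-D3(BJ)/def2-SVP, in electronic energy, the D3(BJ) dispersion term lowers the barrier, counted from the separated molecules, by 6.1 kcal/mol. Now take a level with another functional on the same basis set: set against B3LYP-D3(BJ)/def2-SVP, PBE0-D3(BJ)/def2-SVP//B3LYP-D3(BJ)/def2-SVP lowers the barrier, counted from the separated molecules, by 3.2 kcal/mol; both barriers are in electronic energy in the gas phase. The last level has that functional with another basis set: set against B3LYP-D3(BJ)/def2-SVP, PBE0-D3(BJ)/def2-TZVP//B3LYP-D3(BJ)/def2-SVP moves the barrier, counted from the separated molecules, by 0.2 kcal/mol: the two values count as about the same; both barriers are in electronic energy in the gas phase.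

Now the barriers themselves, in the same order. In the calculation, the geometry's own level gives the step a 15.7 kcal/mol barrier at B3LYP-D3(BJ)/def2-SVP in the gas phase, in electronic energy, above the separated molecules. The single point with the dispersion term left out comes to a 21.8 kcal/mol barrier at B3LYP/def2-SVP//B3LYP-D3(BJ)/def2-SVP in the gas phase, in electronic energy, above the separated molecules. Next in line stands a 12.5 kcal/mol barrier at PBE0-D3(BJ)/def2-SVP//B3LYP-D3(BJ)/def2-SVP in the gas phase, in electronic energy, above the separated molecules. The last single point gives a 15.5 kcal/mol barrier at PBE0-D3(BJ)/def2-TZVP//B3LYP-D3(BJ)/def2-SVP in the gas phase, in electronic energy, above the separated molecules.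

Now the two sides of the step, product against starting molecules. The geometry's own level yields a reaction energy of 7.8 kcal/mol at B3LYP-D3(BJ)/def2-SVP in the gas phase, in electronic energy, between the separate, relaxed molecules of the two sides. The single point with the dispersion term left out comes to a reaction energy of 16.9 kcal/mol at B3LYP/def2-SVP//B3LYP-D3(BJ)/def2-SVP in the gas phase, in electronic energy, between the separate, relaxed molecules of the two sides. Next in line stands a reaction energy of 0.0 kcal/mol at PBE0-D3(BJ)/def2-SVP//B3LYP-D3(BJ)/def2-SVP in the gas phase, in electronic energy, between the separate, relaxed molecules of the two sides. The last single point gives a reaction energy of 4.6 kcal/mol at PBE0-D3(BJ)/def2-TZVP//B3LYP-D3(BJ)/def2-SVP in the gas phase, in electronic energy, between the separate, relaxed molecules of the two sides.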